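Start with what sits on and next to the reacting atoms in the drawing: `[Cl:6][C:9][Cl:7].Fc1ccccc1[C:4]#[C:3]c1ccccc1>>Fc1ccccc1[C:4]1=[C:3](c2ccccc2)[C@:9]1([Cl:6])[Cl:7]`. As drawn, from left to right, this step is an addition of a singlet carbene to an alkyne (a cyclopropene forms).

On the left stand two molecules. The carbene, `[Cl:6][C:9][Cl:7]`, is one carbon, C9, with two chlorines on it, Cl6 and Cl7, and nothing else, so C9 has just two bonds as drawn. The alkyne, `Fc1ccccc1[C:4]#[C:3]c1ccccc1`, has its triple bond between C3 and C4, and neither of these carbons carries a hydrogen. Each carries an aryl ring instead. On C3 sits a plain phenyl ring. On C4 sits a phenyl ring with one fluorine, placed on the ring carbon right next to the one joined to C4. The two ends of the triple bond therefore carry different rings, and the fluorine is the whole of that difference.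

Two bonds form in this step, and both go to the carbene carbon: C9-C4 and C9-C3. The C4-C3 triple bond drops to a double bond. Nothing breaks as drawn: both chlorines stay on C9, and each aryl ring stays on its own alkyne carbon. The two carbon-chlorine bonds are drawn single on both sides of the arrow, and the two aromatic rings take no part in the drawn change.

The product, `Fc1ccccc1[C:4]1=[C:3](c2ccccc2)[C:9]1([Cl:6])[Cl:7]`, has a new three-membered ring made of C3, C4 and C9, and C9 now bears four single bonds, two to ring carbons and two to chlorine.

Electronic energies in the gas phase, barriers from the complex of the two partners; both levels on geometries from B3LYP-D3(BJ)/def2-SVP. At B3LYP-D3(BJ)/def2-SVP the saddle point lies 6.5 kcal/mol below the separated molecules and above the complex to which they first bind, 7.7 kcal/mol below them: the barriers here count from that complex. Keep basis-set superposition in mind: with a double-zeta basis, partners that sit close use each other's basis functions, so the complex and the saddle point both come out a few kcal/mol too low relative to the separated molecules. +1.6 kcal/mol: by so much this step's barrier moves from B3LYP-D3(BJ)/def2-SVP, 1.2 kcal/mol, to ωB97M-V/def2-TZVP, 2.8 kcal/mol. The class's own record, 111 steps computed alike: a median move of +3.5 kcal/mol, eight of ten from +2.4 kcal/mol to +5.5 kcal/mol: this step lies under the lower end of that span. For a next step of this class computed alike: add the class's median to the barrier at B3LYP-D3(BJ)/def2-SVP and allow for 2.0 kcal/mol: in eight of ten or more of these steps the sum lay that near the barrier at ωB97M-V/def2-TZVP. For this step the sum is 4.7 kcal/mol and the barrier at ωB97M-V/def2-TZVP 2.8 kcal/mol: 1.9 kcal/mol apart, within the allowance; the allowance is the longer of the span's two sides, so a step beyond the span's nearer end can still lie within the allowance; taken as it is, the barrier at B3LYP-D3(BJ)/def2-SVP misses that at ωB97M-V/def2-TZVP by 1.6 kcal/mol; this step is one of the 111 steps counted.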